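`[Au+:4]<-1(<-[C:3](c2c([NH2:5])cc(C(/C=C/c3oc(cc3)-c3ccc(Cl)c(c3)Cl)=O)cc2)#[C:1]1C)<-[C:2]1N(C(C)=C(N1C)C)C`

On both sides of this step, gold atom Au4 stays bonded to the carbene carbon C2, and the aryl ketone with its alkene, furan ring and dichlorophenyl group passes through unaltered.

`[Au+:4]<-1(<-[C:3](c2c([NH2:5])cc(C(/C=C/c3oc(cc3)-c3ccc(Cl)c(c3)Cl)=O)cc2)#[C:1]1C)<-[C:2]1N(C(C)=C(N1C)C)C>>[Au:4]([C:3]1=[C:1](C)[NH2+:5]c2cc(C(=O)/C=C/c3ccc(-c4ccc(c(Cl)c4)Cl)o3)ccc21)<-[C:2]1N(C(=C(N1C)C)C)C`

Arrows mark atoms through which ligands lend electrons to the metal, and neighbouring carbons with arrows are held side-on as one unit. At the start Au4 bears a tetramethyl imidazolylidene carbene. The metal's other partner is the alkyne of C3 and C1; C1 bears a methyl group, and C3 bears a benzene ring with the amino nitrogen N5 on the neighbouring ring carbon. What happens here is the attack of an ortho heteroatom on an aryl alkyne bound to gold. As drawn, C1-N5 forms, and Au4-C1 breaks. The new five-membered ring contains N5, C1, C3 and two carbons of the benzene ring, and Au4 ends bonded to C3 and C2. The source of the coordinates and energies is OrbMol v2, which is a neural network potential. The whole is a cation with one charge, taken without a counterion.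

The forecaster had the structures, the type of step, the method and a remark on the start, and no number. The forecaster began at the metal: the strongly donating carbene made the cationic gold a somewhat softer acid, yet gold still held the alkyne firmly, and part of that side-on bond had to be given up. It reasoned that the aryl group on C3 stabilised positive charge there and favoured attack at C3, but that the tether forced N5 onto C1, where the methyl group helped by carrying some positive charge and added only mild crowding. The forecaster therefore judged that gold slipped toward C3 as its contact with C1 stretched, ending as a firm sigma bond to a vinyl carbon. The nitrogen was read as an aniline lone pair partly delocalised into the ring, with the ketone meta to it reducing its nucleophilicity a little. It judged the five-membered closure geometrically demanding, with N5 approaching in the plane of the ring and the alkyne bending substantially, and from that it expected a moderate barrier and a fairly late saddle point. The product gained a carbon-nitrogen sigma bond and a strong gold-carbon bond, but it placed the charge on an acidic ammonium nitrogen and lost the aromatic conjugation of the lone pair; these effects were judged mostly to cancel, leaving a step slightly downhill.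

OrbMol v2 aims to copy ωB97M-V/def2-TZVPD; a small network taught at that level on similar steps corrected its electronic energies. The electronic energies hold no zero-point energy. Counting starts at the starting form, in gas-phase electronic energy, except where stated. The step carries a 15.4 kcal/mol barrier in electronic energy. The path was followed from one starting conformer. The guess for the barrier in electronic energy, 16.0 kcal/mol, was 0.6 kcal/mol too high. The step ends 6.8 kcal/mol below its start in electronic energy. For the end minus the start in electronic energy the guess stood at -5.0 kcal/mol, 1.8 kcal/mol too high. The product form faces a return barrier of 22.2 kcal/mol in electronic energy. The thermal terms were taken from the potential without the correction. The step also carries a barrier of 15.9 kcal/mol in free energy (298 K, one atmosphere, low modes treated after Grimme). The free energy of the step at 298 K comes to -2.2 kcal/mol.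

Turning to the forming ring, at the saddle point C1-N5 is 2.32 Å, in the product form 1.52 Å. The guess for C1-N5 in the transition structure, 2.00 Å, lay 0.32 Å too short. Au4-C1 passes from 2.25 Å in the reactant form to 2.67 Å in the transition state and to 3.04 Å in the product form. For Au4-C1 at the saddle the guess came to 2.65 Å, 0.02 Å too short. Au4-C3 is 2.27 Å in the reactant form, 2.09 Å at the saddle and 2.05 Å in the product form, and the angle Au4-C3-C1 passes from 73° in the reactant form to 103° in the transition structure and to 127° in the product form. C3-C1 stands at 1.26 Å at the transition state, against 1.23 Å in the reactant form and 1.34 Å in the product form. The angle C2-Au4-C3 moves from 176° at the transition state to 180° in the product form, and Au4-C2 runs from 2.03 Å in the reactant form to 2.04 Å at the saddle and to 2.05 Å in the product form. Only this one step of the cycle was computed.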